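The forecaster could see the structures and the bonds that change, and it could see no number of the calculation. The reaction as drawn is `Cl[C:7]1=[CH:3]C[CH:9]=[CH:5]1.COC(OC)/[CH:4]=[N:1]/C>>COC(OC)[C@@H:4]1[C@H:3]2C[C@H:9]([CH:5]=[C:7]2Cl)[N:1]1C`. As drawn, from left to right, this step is a hetero-Diels-Alder reaction of a diene with a heterodienophile. Partner A is `Cl[C:7]1=[CH:3]C[CH:9]=[CH:5]1`, which bears C3, C5, C7 and C9, and partner B is `C/[N:1]=[CH:4]/C(OC)OC`, which bears N1 and C4. Partner A is a five-membered ring with chlorine on C7, double bonds at C3-C7 and C5-C9, and a methylene joining C3 and C9. Partner B carries a methyl group on N1 and a dimethoxymethyl group on C4, with C4-N1 as its double bond. Two bonds form, C3-C4 and C9-N1, and these close a six-membered ring of C3, C4, N1, C9, C5 and C7. C7-C5 rises to a double bond, while C3-C7, C5-C9 and C4-N1 each drop to a single bond. The methylene becomes the bridge of the bicyclic product.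

The forecaster judged partner B a poor dienophile. It reasoned that the methyl group on N1 and the dimethoxymethyl group on C4 would withdraw little electron density, so that polarization should do little to ease the barrier. The chlorine on C7 was expected to perturb the diene only mildly. The forecaster reasoned that joining two neutral molecules would cost a large entropy. It expected a free-energy barrier well above the electronic one. The forecaster expected C3-C4 to be the tighter contact at the transition state. It reasoned that C4 should be the more electrophilic end of partner B. It thought that the chlorine-bearing C7 next to C3 should help stabilize developing charge. The lone pair and the methyl group on N1 should resist close approach. The forecaster reasoned that a finished carbon-nitrogen bond would be shorter than a carbon-carbon bond, so the C9-N1 contact should be only moderately stretched and clearly longer than C3-C4. The forecaster pictured both new bonds as partly formed, and it expected a transition state in the middle of the path.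

The energies come next. The level is ωB97M-V/def2-TZVP//B3LYP-D3(BJ)/def2-SVP in the gas phase, the energies are given in free energy (harmonic, 1 atm) and a barrier is counted from the separated molecules, unless something else is named. Between the frontier orbitals of the separated partners, the gap from the HOMO of partner A to the LUMO of partner B at B3LYP-D3(BJ)/def2-SVP, 5.8 eV, and the gap from the HOMO of partner B to the LUMO of partner A at B3LYP-D3(BJ)/def2-SVP, 5.9 eV, are about the same. Both partners pay for distortion: the electronic distortion energy of partner A at B3LYP-D3(BJ)/def2-SVP in the gas phase, 21.4 kcal/mol, is larger than that of partner B, 17.1 kcal/mol. Bringing the distorted pair into contact yields an electronic interaction energy of -21.4 kcal/mol between the two distorted partners at the transition state at B3LYP-D3(BJ)/def2-SVP in the gas phase. The electronic profile of the step carries a barrier of 17.2 kcal/mol in electronic energy above the separated molecules at B3LYP-D3(BJ)/def2-SVP in the gas phase. The step then faces a barrier of 39.4 kcal/mol in free energy (harmonic, 1 atm) above the separated molecules at ωB97M-V/def2-TZVP//B3LYP-D3(BJ)/def2-SVP in the gas phase. The blind forecast of 33.0 kcal/mol for the barrier in free energy (harmonic, 1 atm) above the separated molecules at ωB97M-V/def2-TZVP//B3LYP-D3(BJ)/def2-SVP in the gas phase lies 6.4 kcal/mol under the calculated value. Across the whole step the balance is a reaction energy of -1.8 kcal/mol in free energy (harmonic, 1 atm) between the separate, relaxed molecules of the two sides at ωB97M-V/def2-TZVP//B3LYP-D3(BJ)/def2-SVP in the gas phase.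

The geometry is the next question. The path runs in one stage. The optimised saddle point has C3-C4 at 2.08 Å at the transition state. The forecast of 2.15 Å for C3-C4 is 0.07 Å longer than the calculated value and counts as a hit. The contact at nitrogen appears as C9-N1 at 2.17 Å. The forecast of 2.35 Å for C9-N1 is 0.18 Å longer than the calculated value. The finished bicycle has C3-C4 at 1.56 Å at the product end of the path and C9-N1 at 1.49 Å.

What remains is the electronic state of the bonds at the saddle point. By bond order is meant the Wiberg bond order in the IAO basis, by charge the IAO charge, at B3LYP-D3(BJ)/def2-SVP. The diene framework shows C7-C5 with a bond order of 1.41 at the transition state, C3-C7 with a bond order of 1.33 and C5-C9 with a bond order of 1.43. The link between the two reacting atoms of partner B shows C4-N1 with a bond order of 1.43. Partner A has given up 0.14 e of charge at the transition state, and partner B has taken up 0.14 e of charge at the transition state. The forming bonds stand at C3-C4 with a bond order of 0.45 at the transition state and C9-N1 with a bond order of 0.36. C3-C4 has made 47% of its change in bond order, and C9-N1 has made 38% of its change in bond order. On average the two forming bonds stand at 43% of their change in bond order, with a synchronicity of 0.89 at the transition state. The blind forecast that the transition state would be central holds: this is a central transition state.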